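The question: for `c1(-c2[n+](C)c[c:7](c(C(=O)[O-])c2)[O-:5])ccccc1.C[CH2:1][Br:8]>>C[n+]1c[c:7]([O:5][CH2:1]C)c(C(=O)[O-])cc1-c1ccccc1.[Br-:8]`, how large is the barrier, and how long are O5-C1 and C1-Br8 in the transition structure?

The forecaster could see the structures and which bonds change, but no number from the calculation. As drawn, the step is a substitution of halide by an aryloxide. In the drawing O5 sits on C7 of the ring, and C1 is the methylene carbon of the bromoethane. The ring nitrogen carries a methyl group and a formal positive charge, and the ring also bears a carboxylate and a phenyl group. O5-C1 forms and C1-Br8 breaks.

The forecaster reasoned that the ring cation offset one of the two anionic sites. It pictured an anion attacking C1 through O5, opposite the departing bromide. The forecaster reasoned that O5 would be a weaker nucleophile than a simple alkoxide because its charge would spread into the electron-poor ring. The forecaster expected the neighbouring carboxylate to work the other way by raising the energy of the oxide lone pairs. It expected the methyl group on C1 to add a penalty. It expected the two partners to bind well to each other and thought this would add to the barrier. The forecaster expected a further free-energy cost from lost floppy motions. The forecaster concluded with one number for the barrier. For the geometry, the forecaster reasoned that a delocalised oxygen nucleophile and a good leaving group would give a fairly balanced transition state. It expected C1-Br8 to be stretched beyond its normal length and O5-C1 to stand somewhat longer than its final length.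

Now the calculation. Behind structures and energies stands the neural network potential OrbMol v2. The measure is gas-phase free energy (1 atm, 298 K, low modes treated after Grimme), from the complex of both partners, unless noted. The calculation gives a barrier of 18.5 kcal/mol. The blind forecast of 19.0 kcal/mol for the barrier ended up 0.5 kcal/mol too high. The path started from a single initial conformer.

Next comes the state of the bonds. GFN2-xTB gave the Wiberg bond orders and the charges. The computed structure carries a bond order of 0.30 for O5-C1 at the transition state, a bond order of 0.49 for C1-Br8 and a bond order of 1.38 for C7-O5. The substrate has given up charge at the saddle point, and the bromoethane has taken up charge at the saddle point.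

The lengths of the two changing bonds remain. The reactant side has C1-Br8 measuring 1.99 Å at the start of the path, and the saddle point has C1-Br8 at 2.53 Å at the saddle point. The forecast of 2.40 Å for C1-Br8 was 0.13 Å too short. The product side has O5-C1 measuring 1.44 Å at the product end, and the saddle point has O5-C1 measuring 2.03 Å at the transition state. The forecast of 1.97 Å for O5-C1 lay 0.06 Å too short. The potential was built to copy ωB97M-V in def2-TZVPD.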